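`CC(C)[C:7]#[N+:9][C-:10](C)[CH:8]=[C:4](C)[CH3:2]>>CC(C)/[CH:7]=[N:9]/[C:10](C)=[CH:8]\[C:4](C)=[CH2:2]`

`C[C:4]([CH3:2])=[CH:8][C-:10](C)[N+:9]#[C:7]C(F)(F)F>>C[C:4](=[CH2:2])/[CH:8]=[C:10](C)\[N:9]=[CH:7]\C(F)(F)F`

As drawn, from left to right, either reaction is a [1,6] shift of hydrogen from a methyl group, cis to the dipole on the far carbon of the vinyl group, to the nitrile carbon of a C-vinyl nitrile ylide, giving a 2-azatriene.

The one change between the two structures is the group on C7: the isopropyl member has an isopropyl group there, the trifluoromethyl member a trifluoromethyl group. That group sits directly on C7, a reacting atom: C7 takes up the moving hydrogen, H2. In both members the starting molecule is a nitrile ylide, drawn with the positive charge on the nitrogen N9 and the negative charge on C10. C7 is triply bonded to N9. C10 carries a methyl group and a vinyl unit, whose far carbon C4 carries two methyl groups; C8 is the vinyl carbon between C10 and C4. One of those methyl groups is C2, and it holds H2. In both reactions the H2-C2 bond breaks and the H2-C7 bond forms. The C2-C4 bond rises to a double bond, the C4-C8 bond drops to a single bond, and the C8-C10 bond rises to a double bond. The triple bond from C7 to N9 is drawn as a double bond in the product. Each product is a neutral open chain in which C7 holds the former H2 and its varied group, N9 links C7 to C10, and C4 ends in a methylene at C2 with a methyl group beside it.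

No lower barrier is named where the two lie within 1.0 kcal/mol; each structure is optimised at B3LYP-D3(BJ)/def2-SVP, and the harmonic frequencies are computed on it at the same level; the level B3LYP-D3(BJ)/def2-SVP and the gas phase apply to every barrier here; either member's barrier starts from the reactant at its lowest located minimum; the free energies are for 298.15 K, each molecule taken as an ideal gas at 1 atm.

For the isopropyl member the barrier in electronic energy is 10.8 kcal/mol, for the trifluoromethyl member it is 12.5 kcal/mol; the isopropyl member's is the lower by 1.7 kcal/mol.

In free energy the barrier is 9.7 kcal/mol for the isopropyl member and 10.6 kcal/mol for the trifluoromethyl member; with 0.9 kcal/mol between the two, the barriers are too close to call.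

The change from electronic energy to free energy moves the isopropyl member's barrier by -1.1 kcal/mol and the trifluoromethyl member's by -1.9 kcal/mol: the gap (the trifluoromethyl member's barrier less the isopropyl member's) goes from +1.7 kcal/mol to +0.9 kcal/mol and so moves by 0.8 kcal/mol.

For the 123 pairs counted in this class, which 113 reactions make up, a gap moves by 0.3 kcal/mol in the median where a barrier moves by 0.7 kcal/mol (sizes alone), and by 0.8 kcal/mol or less in eight pairs of ten; of the 40 pairs with a called gap in electronic energy the order is the same in free energy for 30, the other way round for none and too close to call for 10; this pair is among those counted.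

Should a further pair of this class come up, the gap in electronic energy carries over to free energy as it is, within 0.8 kcal/mol in eight cases of ten; a single barrier is another matter: its median move, 0.7 kcal/mol, is at least twice the gap's, 0.3 kcal/mol; none of these numbers says how accurate the harmonic treatment is.

Worked on this pair: a move of 0.8 kcal/mol, within the allowance of 0.8 kcal/mol; the order of the two is called in electronic energy and too close to call in free energy.

How often such an estimate holds was counted on some computed cases of the class; for further cases it may hold less often.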